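At the reactant end of the path stands `[H]/N=[CH:6]/[CH:7](C)[C:8](C)=[C:3]=C`, with every bond still as drawn. The imine carbon C6 is bonded to C7, a carbon that carries a methyl group and one hydrogen. C7 is bonded in turn to C8, which bears a methyl group of its own and opens the allene unit. C3 is the middle carbon of that allene and holds the terminal methylene end. The product is `[H]/N=[CH:6]/[C:3](=C)/[C:8](C)=[CH:7]/C`. There the imine carbon sits on C3, and C7 has become the end of a carbon-carbon double bond to C8. Reading one structure against the other gives the list of changes. C3-C6 forms. C6-C7 breaks. C8-C7 rises to a double bond, and C3-C8 drops to a single bond. The whole imine group moves from C7 to C3, across C8, and the four reacting atoms C3, C6, C7 and C8 make up a ring of four atoms at the transition state.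

Three questions are open. Does the imine carbon let go of C7 and take hold of C3 in one motion, or one bond after the other? Where on the path does the transition state lie? How high is the climb to it?

Any word on how far a bond has come needs a measure: charges are IAO charges and bond orders are Wiberg bond orders in the IAO basis. On the matter of sequence, the calculation finds that along the path C6-C7 and C3-C6 change together.

The heights need a convention as well, and energies are given in electronic energy at B3LYP-D3(BJ)/def2-SVP in the gas phase, unless something else is named, and a barrier is counted from the minimum at the reactant end of the path. As for the place of the saddle point, the transition state comes at 36% of the stretch of the path in which the bonds change. There C6 stands between its old partner and its new one, and the two distances from C6 are the quantities to read. In the computed profile, at 36% of the stretch of the path in which the bonds change the electronic energy at B3LYP-D3(BJ)/def2-SVP in the gas phase is 73.2 kcal/mol above the minimum at the reactant end of the path, with C3-C6 at 1.85 Å (bond order 0.48), C6-C7 at 1.88 Å (0.48). The climb comes out as a barrier of 73.2 kcal/mol in electronic energy above the minimum at the reactant end of the path at B3LYP-D3(BJ)/def2-SVP in the gas phase. A single-point energy on the same geometries yields a barrier of 73.7 kcal/mol in electronic energy above the minimum at the reactant end of the path at ωB97M-V/def2-TZVP//B3LYP-D3(BJ)/def2-SVP in the gas phase.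

Beyond the top, what remains to be looked at is the distance between C6 and C7, the contact of C6 with C3, and the energy that goes with them on the product side. How does the molecule stand once the saddle lies behind it? The computed path shows that at 76% of the stretch of the path in which the bonds change the electronic energy at B3LYP-D3(BJ)/def2-SVP in the gas phase is 26.1 kcal/mol above the minimum at the reactant end of the path, with C3-C6 at 1.54 Å (bond order 0.95), C6-C7 at 2.40 Å (0.07).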